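Which bonds have to be made and broken in `O=c1o[cH:1][cH:4][cH:5][cH:3]1.Br[CH:8]=[CH2:6]>>O=C1O[C@@H:1]2[CH:4]=[CH:5][C@H:3]1[C@@H:8](Br)[CH2:6]2`, and where does this step stand in its class?

As drawn, from left to right, this step is a Diels-Alder reaction of a 2-pyrone with an alkene.

Two new bonds have to form: C3-C8 and C1-C6. No bond breaks outright, and no atom leaves either molecule. On the left stand the pyrone `O=c1[cH:3][cH:5][cH:4][cH:1]o1`, a six-membered ring of five carbons and one oxygen, and bromoethene `[CH2:6]=[CH:8]Br`. In the pyrone, C1 is bonded to the ring oxygen and C3 to the carbonyl carbon, and each carries one hydrogen. In bromoethene, C8 bears the bromine and one hydrogen, and C6 is a methylene end. C8-C6 drops to a single bond. C3-C5 drops to a single bond. C4-C1 drops to a single bond. C5-C4 rises to a double bond. On the right stands `O=C1O[C@@H:1]2[CH:4]=[CH:5][C@H:3]1[C@@H:8](Br)[CH2:6]2`, a bridged bicyclic lactone with C1 and C3 as its bridgeheads. Three bridges link them: C4 and C5 with their double bond, C6 and C8, and the ring oxygen with the carbonyl carbon. The bromine-bearing C8 is bonded to C3, and C6 to C1, the bridgehead that bears the ring oxygen. C1, C3 and C8 are drawn as stereocentres.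

Only the level of the energy changes: the geometries are those of B3LYP-D3(BJ)/def2-SVP; all energies are electronic energies in the gas phase; reaction energies are differences between the separate, relaxed molecules of the two sides. This step's reaction energy reads -27.5 kcal/mol at B3LYP-D3(BJ)/def2-SVP and -31.9 kcal/mol at ωB97M-V/def2-TZVP, a shift of -4.4 kcal/mol. In this class, with 317 steps counted, the median shift is -5.2 kcal/mol and eight of ten fall between -6.4 kcal/mol and -4.2 kcal/mol; among those counted, this step lies inside that span. For a further step in this class, the estimate of the reaction energy at ωB97M-V/def2-TZVP is the value at B3LYP-D3(BJ)/def2-SVP less 5.2 kcal/mol, allowing 1.2 kcal/mol, that span's farthest reach from its median; such a margin covers the move from one level to the other and says nothing of the error left at the second. On this step: -27.5 kcal/mol less 5.2 kcal/mol gives -32.7 kcal/mol; at ωB97M-V/def2-TZVP the calculation gives -31.9 kcal/mol; 0.8 kcal/mol apart, inside the margin.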